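`[H]/N=[C:8](\N)[N:7](N)C/[C:3](C)=[N:6]\[H]`

N7-C3 and C8-N6 have to be made and N7-C8 has to be broken in the step `[H]/N=[C:8](\N)[N:7](N)C/[C:3](C)=[N:6]\[H]>>[H]/N=[C:8](\N)[NH:6][C:3]1(C)C[N:7]1N`. The steps of its class are taken from two public data sets and computed anew: those in which the same pattern of bonds between the same elements forms, breaks and changes in order. The reactant `[H]/[N:6]=[C:3](/C)C[N:7](N)/[C:8](N)=N/[H]` is an open chain that holds two carbon-nitrogen double bonds. C8 carries three nitrogens: an imine nitrogen bearing one hydrogen, an amino group, and N7, which gives this end of the molecule a guanidine unit. N7 in turn bears three groups: C8, a second amino group, and a methylene carbon. That methylene carbon links N7 to C3. C3 bears a methyl group and is joined by a double bond to N6, a second imine nitrogen with one hydrogen of its own. Read along the chain, the atoms run N6, C3, the methylene carbon, N7, C8, which places N6 and C8 at the two ends of a five-atom path, and places N7 and C3 on either side of the methylene carbon. At the saddle point the reacting atoms form a ring of four atoms, running N7, C3, N6, C8 and back to N7. N7-C8 breaks, C8-N6 forms as a new bond, N7-C3 forms as a new bond, and C3-N6 drops to a single bond. Every hydrogen stays on the atom that carries it in the reactant. The product `[H]/N=[C:8](\N)[NH:6][C:3]1(C)C[N:7]1N` holds a new three-membered ring of C3, the methylene carbon and N7, with the second amino group still on N7. Outside that ring C3 bears its methyl group and N6, and N6, with its one hydrogen, now links C3 to C8, which again carries three nitrogens. The geometries come from B3LYP-D3(BJ)/def2-SVP; the barriers, electronic energies in the gas phase, count from the minimum at the reactant end of the path. -0.8 kcal/mol: by so much this step's barrier moves from B3LYP/def2-SVP, 69.8 kcal/mol, to B3LYP-D3(BJ)/def2-SVP, 69.0 kcal/mol. Over 101 steps of the class, computed alike, that change has a median of -0.6 kcal/mol; its middle eight tenths run from -1.7 kcal/mol to +0.2 kcal/mol: this step lies inside that span. A next step of this class computed alike: its barrier at B3LYP/def2-SVP plus the class's median, give or take 1.1 kcal/mol, is what to expect at B3LYP-D3(BJ)/def2-SVP: it held in eight of ten or more of these steps. On this step itself 69.8 kcal/mol with the median added gives 69.2 kcal/mol, 0.2 kcal/mol from the 69.0 kcal/mol at B3LYP-D3(BJ)/def2-SVP: within that allowance; without the median added the miss is 0.8 kcal/mol; this step is one of the 101 steps counted.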